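`C[C:8](=[O:1])/[CH:2]=[C:6](/C1OCCO1)[CH3:7]>>C/[C:8]([OH:1])=[CH:2]/[C:6](C1OCCO1)=[CH2:7]`

`CO/[C:6]([CH3:7])=[CH:2]/[C:8](C)=[O:1]>>CO[C:6](=[CH2:7])/[CH:2]=[C:8](/C)[OH:1]`

One class holds both reactions shown: taken from left to right as drawn, either one is a [1,5] sigmatropic shift of hydrogen from a methyl group, cis to the carbonyl group, to the oxygen of an enone or enal, giving a dienol.

One change separates the two reactions: the group on C6. The 1,3-dioxolan-2-yl member has its 1,3-dioxolan-2-yl ring there, bonded to C6 through the ring carbon between the two oxygens; the methoxy member has a methoxy group, bonded to C6 through its oxygen. Left-hand side, both members: an enone, with a carbonyl group made of C8 and O1, a double bond between C2 and C6, and a methyl group on C6, whose carbon is C7 and which carries H7. Right-hand side, both members: a dienol, with the former H7 on O1 as a hydroxyl group, a double bond between C2 and C8, and C7 as a methylene end on C6. Bond bookkeeping, the same for both members: H7-O1 forms and H7-C7 breaks. C7-C6 rises to a double bond, and C2-C8 rises to a double bond. C6-C2 drops to a single bond, and C8-O1 drops to a single bond. On each side the changed group stands directly on C6, an atom of two of these bonds, C6-C2 and C7-C6. That places it next to C2 and C7, with C8 further off and O1 beyond C8.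

Lower means further towards the negative; at 1.0 kcal/mol or less apart, two reaction energies are too close to call; the four reaction energies are computed at B3LYP-D3(BJ)/def2-SVP for the gas phase; the four numbers rest on the structures optimised at B3LYP-D3(BJ)/def2-SVP, on which the harmonic frequencies are computed at the same level; both reaction energies are defined alike: the difference between the reactant and the product, each at its lowest located minimum, with the left-hand side subtracted; free energy is meant at 298.15 K, with each molecule as an ideal gas at 1 atm. For the reaction energy in electronic energy the calculation returns 6.8 kcal/mol for the 1,3-dioxolan-2-yl member and 9.4 kcal/mol for the methoxy member; the 1,3-dioxolan-2-yl member's reaction energy is the lower of the two, by 2.6 kcal/mol. The 1,3-dioxolan-2-yl member has a reaction energy of 9.5 kcal/mol in free energy, the methoxy member one of 11.1 kcal/mol; the 1,3-dioxolan-2-yl member's reaction energy is the lower of the two, by 1.6 kcal/mol. The difference, the methoxy member's reaction energy less the 1,3-dioxolan-2-yl member's, is what a formal exchange would cost or give: the methoxy member's reaction forwards together with the 1,3-dioxolan-2-yl member's backwards. The step from electronic energy to free energy changes the reaction energy of the 1,3-dioxolan-2-yl member by +2.7 kcal/mol and that of the methoxy member by +1.7 kcal/mol: the difference goes from +2.6 kcal/mol to +1.6 kcal/mol, a change of 1.0 kcal/mol. In this class, where 75 pairs of 67 reactions are counted, 0.3 kcal/mol is the median size of a difference's change, 1.5 kcal/mol that of a reaction energy's shift; in eight pairs out of ten the change is 0.5 kcal/mol or less; for the 44 pairs that can be ranked in electronic energy, the ranking in free energy is the same in 39, reversed in none and too close to call in 5; that count includes this pair. If a further pair from the class is to be judged, carry the difference in electronic energy over unchanged; eight times out of ten the difference in free energy lies within 0.5 kcal/mol of that; of the 44 ranked pairs the ranking survives in 39; for a single reaction energy the median shift is 1.5 kcal/mol, two times the difference's 0.3 kcal/mol or more; agreement between the two settings is counted; the accuracy of the harmonic treatment is a separate matter. This pair: a change of 1.0 kcal/mol in the difference, outside the 0.5 kcal/mol that covers eight pairs in ten; and the 1,3-dioxolan-2-yl member keeps the lower reaction energy from electronic energy to free energy.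

How often such an estimate holds was counted on some computed cases of the class; for further cases it may hold less often.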